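What could the forecaster see? Only the drawn structures, the list of bonds that change, and the method to be used. What it lacked was every calculated value. I start from the same place.

I look at the two molecules. Partner A is `[CH:6]#[N+:1][CH2-:2]`, which bears N1, C2 and C6, and partner B is `COC(=O)[C:7]#[C:3]C(F)(F)F`, which bears C3 and C7. In partner A the nitrogen N1 carries a formal positive charge and the methylene carbon C2 a formal negative one. In partner B the triple bond lies between C7 and C3. An ester group sits on C7 and a trifluoromethyl group sits on C3. The product is a five-membered ring. To close it, C6-C7 forms and C2-C3 forms. That is all the drawing tells me.

Now the forecaster's line of thought. The forecaster reasoned that both groups on the triple bond pull electrons away, so that partner B should be a very willing partner for partner A. It reasoned that the filled orbital of partner A, which it took to be weighted toward C2 (probably mistakenly, as this nitrile ylide is usually held to have the larger weight on C6), would pair with the empty orbital of partner B. That pairing was expected to press the barrier down to a very small positive value. The forecaster thought that C2 would attack C3 as a nucleophile, since C3 lies beta to the ester group and bears the trifluoromethyl group. It therefore expected C2-C3 to be the tighter contact at the saddle point, and it expected C6-C7 to stay clearly longer. The forecaster argued that a strong release of energy and a small barrier should place the saddle point close to the reactants, with both new contacts still long.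

I turn to the calculation. I take the geometry of the saddle point before anything else. It is a proper saddle point, with a single imaginary frequency of 250i cm-1. On the side of the ester group, the optimised structure has a C6-C7 distance of 2.55 Å at the transition state. The forecast of 2.70 Å for C6-C7 came out 0.15 Å too long, which counts as a hit. On the side of the trifluoromethyl group I find a C2-C3 distance of 2.46 Å. For this second contact, the forecast of 2.25 Å for C2-C3 came out 0.21 Å too short.

Next question: how far have the bonds come? I need a convention for that. Here charges are IAO charges and bond orders are Wiberg bond orders in the IAO basis, at B3LYP-D3(BJ)/def2-SVP. The new contacts appear as C6-C7 with a bond order of 0.15 at the transition state and C2-C3 with a bond order of 0.19. Within partner B, the computed structure keeps C7-C3 with a bond order of 2.55. As a single figure for the progress, the two forming bonds have made 15% of their change in bond order on average. On where the saddle point lies along the path, the blind forecast that the transition state would be early holds: the saddle point is early.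

The orbitals come next. I note that the gap from the HOMO of partner B to the LUMO of partner A at B3LYP-D3(BJ)/def2-SVP, 7.9 eV, is larger than the gap from the HOMO of partner A to the LUMO of partner B at B3LYP-D3(BJ)/def2-SVP, 3.7 eV.

Only the energies are left. I fix the convention once: barriers are counted from the separated molecules; unless something else is named they are given in electronic energy with zero-point energy, in the gas phase, at M06-2X/def2-TZVP//B3LYP-D3(BJ)/def2-SVP. For the whole ring closure the calculation gives a reaction energy of -95.2 kcal/mol in electronic energy with zero-point energy between the separate, relaxed molecules of the two sides at M06-2X/def2-TZVP//B3LYP-D3(BJ)/def2-SVP in the gas phase. The saddle point itself corresponds to a barrier of -0.5 kcal/mol in electronic energy with zero-point energy above the separated molecules at M06-2X/def2-TZVP//B3LYP-D3(BJ)/def2-SVP in the gas phase. Set against that number, the blind forecast of 5.0 kcal/mol for the barrier in electronic energy with zero-point energy above the separated molecules at M06-2X/def2-TZVP//B3LYP-D3(BJ)/def2-SVP in the gas phase came out 5.5 kcal/mol too high.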